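`[CoH:5]<-1(<-[C-]#[O+])(<-[C-]#[O+])(<-[C-:2]#[O+])<-[CH:4](c2ccccc2/C=C/c2c3cc(ccc3oc(=O)c2C#N)Cl)=[CH2:3]1`

The chlorinated coumarin with its cyano group, and the styryl link that joins it to the aryl ring, stay the same on both sides of this step, and Co5 keeps its carbonyl ligands throughout. The cobalt hydride alkene complex and its alkyl product are these: `[CoH:5]<-1(<-[C-]#[O+])(<-[C-]#[O+])(<-[C-:2]#[O+])<-[CH:4](c2ccccc2/C=C/c2c3cc(ccc3oc(=O)c2C#N)Cl)=[CH2:3]1>>[Co:5](<-[C-]#[O+])([CH2:3][CH2:4]c1ccccc1/C=C/c1c2cc(Cl)ccc2oc(c1C#N)=O)(<-[C-]#[O+])<-[C-:2]#[O+]`. What happens here is an insertion of an alkene into a cobalt-hydrogen bond that gives the linear alkyl. In the starting complex Co5 bears three carbon monoxide ligands. Beside them sit H5 and the alkene C4-C3, and the aryl ring is bonded to C4. C4-H5 forms while Co5-H5 and Co5-C4 turn into an agostic contact. The energies and structures were computed with OrbMol v2, a neural network potential; OrbMol v2 was fitted to ωB97M-V/def2-TZVPD, and a small network trained at this level on similar steps corrected geometries and energies alike. All three points were computed with paired spins, as a singlet.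

The forecaster had the structures, the type of step, the method and a remark on the start, but no number. The forecaster read the start as a filled-shell, five-coordinate metal centre and judged that the alkene could not reach H5 in its resting orientation, so it expected a rotation about the axis to the metal, paid for in lost back-donation. It reasoned that the strongly accepting carbonyl ligands made the metal-bound hydrogen fairly mobile, while C2 weakened Co5-H5 only modestly. It sent the hydrogen to C4, with C3 keeping its metal bond as the primary alkyl, and weighed the aryl group's support for developing charge against its crowding of the approach and its lost conjugation; the remote styryl and coumarin portion it expected to matter little. It noted that the product was an unsaturated carbonyl alkyl, short of an electron count, and expected a hydrogen contact from C4-H5 or a weak arene contact to recover much of that loss. The forecaster judged the step nearly thermoneutral, slightly uphill, with a strong metal-alkene bond and conjugation traded for an unsaturated centre. For the saddle it pictured a hydride bridging toward C4, with Co5-H5 only slightly stretched and C4-H5 still long, and a barrier that combined rotation and migration.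

Counting starts at the starting form, with gas-phase electronic energy. The step passes through a saddle point 10.0 kcal/mol above the start. A single starting conformer lies behind the barrier. The guess for the barrier, 12.0 kcal/mol, lay 2.0 kcal/mol too high. Electronic energies contain no zero-point energy, and a hydrogen moves in this step. The step ends 3.6 kcal/mol above its start, which leaves 6.4 kcal/mol for the reverse step. On the end minus the start the forecaster gave 3.0 kcal/mol, which is 0.6 kcal/mol too low.

The moving hydrogen comes first in the geometry. C4-H5 is 1.60 Å at the top of the barrier and 1.18 Å in the final form. The guess for C4-H5 at the transition state, 1.65 Å, lay 0.05 Å too long. Co5-H5 is 1.46 Å in the starting form, 1.50 Å at the top of the barrier and 1.74 Å in the final form. The forecast of 1.55 Å for Co5-H5 in the transition state lay 0.05 Å too long. At the top of the barrier the angle Co5-H5-C4 comes to 86°. In the starting form Co5-C4 is 2.09 Å, at the top of the barrier 2.11 Å, in the final form 2.23 Å. The alkene carbons follow. At the top of the barrier C4-C3 stands at 1.41 Å; it is 1.40 Å in the starting form and 1.50 Å in the final form, and at the top of the barrier Co5-C3 is 2.04 Å, in the final form 1.96 Å. Co5-C2 moves from 1.84 Å through 1.78 Å at the top of the barrier to 1.77 Å. At the start the alkene lies across the line from Co5 to H5, and at the saddle point it is still partly turned. At the start C2 stands opposite H5 on Co5, and at the end it stands beside H5. The drawing omits it, but at the end H5 and C4 are still held by Co5, an agostic contact. Forms with the ligands rearranged were not computed, and no other reactive group of the molecule was tested. Which carbon ends on cobalt was set by the drawing and not found by the calculation.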